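How far apart do the two calculations put the barrier of this step, and what should I allow for on a next step of its kind?

Begin with the groups on and next to the reacting atoms, as drawn in `O=C1CC[N+:2](=[CH2:8])[N-:5]1.CC(C)O[CH:7]=[CH2:6]>>CC(C)O[C@@H:7]1[CH2:8][N:2]2CCC(=O)[N:5]2[CH2:6]1`.

As drawn, from left to right, this step is a 1,3-dipolar cycloaddition of an azomethine imine to an alkene.

The azomethine imine is a five-membered ring of N2, N5, a carbonyl carbon and two methylene carbons. N2 carries the formal positive charge and a double bond out of the ring to C8, a methylene end with two hydrogens. N5 carries the formal negative charge and has the carbonyl carbon on one side and N2 on the other. The alkene is an isopropyl vinyl ether: C7 bears the isopropoxy oxygen and one hydrogen, and C6 is a methylene end with two hydrogens. Two bonds form: C8-C7 joins the methylene end of the azomethine imine to the oxygen-bearing alkene carbon, and N5-C6 joins the negatively charged nitrogen to the methylene end of the alkene. C8-N2 drops to a single bond, and C7-C6 drops to a single bond. The product has a new five-membered ring of C7, C8, N2, N5 and C6, fused to the old ring along the bond between the two nitrogens, and C7 is now a stereocentre bearing the isopropoxy group.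

On geometries from B3LYP-D3(BJ)/def2-SVP throughout: electronic energies in the gas phase, with barriers from the separated molecules. This step's barrier is 17.4 kcal/mol at B3LYP/def2-SVP and 9.5 kcal/mol at B3LYP-D3(BJ)/def2-SVP: it moves by -7.9 kcal/mol. In its class the 339 steps computed alike have a median move of -9.6 kcal/mol; eight of ten are found in the span from -10.8 kcal/mol to -8.3 kcal/mol: this step lies over the upper end of that span. The barrier at B3LYP/def2-SVP with the class's median added came within 1.3 kcal/mol of the barrier at B3LYP-D3(BJ)/def2-SVP in eight of ten or more of these steps: allow for as much on a next step of the class. Taken as it is, this step's barrier at B3LYP/def2-SVP misses the one at B3LYP-D3(BJ)/def2-SVP by 7.9 kcal/mol; once the median is added the distance is 1.7 kcal/mol (the sum: 7.8 kcal/mol): outside the allowance. The 339 steps counted include this step.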